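In `C[C:6]([CH3:8])=[C:1](C)[N-:2][N+:5]#[C:9]c1ccc(F)cc1>>C[C:6](=[CH2:8])/[C:1](C)=[N:2]\[N:5]=[CH:9]\c1ccc(F)cc1`, the bond H8-C9 has to be made and the bond H8-C8 has to be broken. The step drawn here, read from left to right, is a [1,6] shift of hydrogen from a methyl group, cis to the dipole on the far carbon of the vinyl group, to the nitrile carbon of an N-vinyl nitrile imine, giving an azine. This shift is one of two rival steps of this nitrile imine, and this calculation does not show it to beat the other, ring closure to a 4H-pyrazole. In the reactant, C8 is one of two methyl carbons on C6, and C6 is joined by a double bond to C1, which carries a methyl group of its own as well as N2. N2 bears the formal negative charge and is singly bonded to N5, which bears the formal positive charge and is triply bonded to C9. C9 holds a para-fluorophenyl group and, as drawn, no hydrogen. H8 passes from C8 to C9, the atom at the far end of the chain C8, C6, C1, N2, N5, C9. C8 is then a methylene end with two hydrogens, and C9 is a carbon with one hydrogen, the former H8, beside its para-fluorophenyl group. C8-C6 rises to a double bond, and C6-C1 drops to a single bond. C1-N2 rises to a double bond. N5-C9, a triple bond in the reactant, is a double bond in the product. The product carries no formal charges. C6, with C8 and its other methyl group, forms an isopropenyl group on C1. The barriers told here are electronic energies, all at B3LYP-D3(BJ)/def2-SVP; the geometries are those optimised in the gas phase, and a solvent model enters by single-point energies on them; barriers are heights above the reactant at its lowest located minimum. This step has a barrier of 22.1 kcal/mol in the gas phase and one of 21.8 kcal/mol in a conductor-like polarizable continuum model of acetonitrile: the change of medium shifts the barrier by -0.3 kcal/mol. With 99 steps of this class counted, a median shift of -0.7 kcal/mol is found, and a span of -1.1 kcal/mol to -0.3 kcal/mol for eight of ten; this step is one of the counted; it lies at the upper edge of that span. For a further step that belongs to this class, the class's rule gives that step's barrier in the conductor-like model of acetonitrile as the one in the gas phase less 0.7 kcal/mol, plus or minus 0.4 kcal/mol, the span's greatest distance from the median; the margin is as wide as the shift scatters in the class and says nothing of a model's accuracy; at 0.4 kcal/mol the margin is over half of the median's 0.7 kcal/mol: the rule says which way the barrier shifts rather than how far. On the present step 22.1 kcal/mol less 0.7 kcal/mol comes out at 21.4 kcal/mol; the barrier computed in the conductor-like model of acetonitrile is 21.8 kcal/mol, and that leaves 0.4 kcal/mol, inside the margin; had nothing been taken off, only 0.3 kcal/mol would lie between the two: this step is served better without the rule.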